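Take `[F:6][C:7][F:5].CCO[C:4]#[C:2]CC>>CCO[C:4]1=[C:2](CC)[C@:7]1([F:6])[F:5]` and look at the bonds: C7-C2 and C7-C4 have to form, and no bond is drawn as breaking. C2-C4 is drawn triple on the left of the arrow and double on the right. The product `CCOC1=C(CC)C1(F)F` is built on a three-membered ring with two fluorines on one carbon.

Now for the one change. The species `[F:6][C:7][F:5]` is the same in both reactions, and the ethyl group on C2 stays too. What differs is the group on C4. You have `CCO[C:4]#[C:2]CC` in the ethoxy member and `CC[C:2]#[C:4]CC(C)C` in the isobutyl member. Where does that group stand relative to the reacting atoms? Directly on one of them: C4 is the atom that C7 bonds to in C7-C4. In the ethoxy member C4 carries an oxygen, and in the isobutyl member a methylene carbon.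

What do you want to know? How high is each barrier? Does C7-C4, right at the changed atom, look different at the transition state? What about C7-C2, one atom along? And where does each step end?

Start with the energy. Energies are given in electronic energy at ωB97M-V/def2-TZVP//B3LYP-D3(BJ)/def2-SVP in the gas phase, unless something else is named, and a barrier is counted from the complex of the two partners. What does the swap do? Going from the ethoxy member to the isobutyl member raises the barrier in electronic energy above the complex of the two partners at ωB97M-V/def2-TZVP//B3LYP-D3(BJ)/def2-SVP in the gas phase by 2.6 kcal/mol, from 7.4 kcal/mol to 10.0 kcal/mol.

Now put the two transition states next to each other, one bond at a time. By bond order is meant the Wiberg bond order in the IAO basis, at B3LYP-D3(BJ)/def2-SVP. The group stands on C4. The next bond to ask about is C7-C4. How long is it in each member? C7-C4 at the transition state of the ethoxy member, 2.07 Å, is longer than that bond at the transition state of the isobutyl member, 1.97 Å. And how far has it come in bond order? The share of its change in bond order that C7-C4 has made at the transition state of the isobutyl member, 38%, is larger than that at the transition state of the ethoxy member, 29%.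

Then move one atom over, to C2, which carries the ethyl group in both members. What does C7-C2 do? C7-C2 at the transition state of the isobutyl member, 2.45 Å, is shorter than that bond at the transition state of the ethoxy member, 2.50 Å. On the bond-order side, the share of its change in bond order that C7-C2 has made at the transition state of the ethoxy member, 23%, is smaller than that at the transition state of the isobutyl member, 29%.

Now set the two new bonds against each other within each member. C7-C4 at the transition state of the ethoxy member, 2.07 Å, is shorter than C7-C2, 2.50 Å, and C7-C4 at the transition state of the isobutyl member, 1.97 Å, is shorter than C7-C2, 2.45 Å. Where on the path do these structures stand? The transition state is early in both members.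

Where does each step end? The reaction energy in electronic energy between the minima at the two ends of the path at ωB97M-V/def2-TZVP//B3LYP-D3(BJ)/def2-SVP in the gas phase for the ethoxy member, -55.7 kcal/mol, is lower than that for the isobutyl member, -47.8 kcal/mol.

You now have the one change, the two barriers and the two sets of distances in front of you. Does the barrier go along with the C7-C4 distance at the transition state? In this pair the lower barrier in electronic energy above the complex of the two partners at ωB97M-V/def2-TZVP//B3LYP-D3(BJ)/def2-SVP in the gas phase goes with the longer C7-C4 distance at the transition state.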